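The bonds to be made and broken are read from `[BH3-:6][NH3+:3].FC(F)(F)[C:7](c1ccco1)=[O:5]>>[BH2:6][NH2:3].FC(F)(F)[C@@H:7](c1ccco1)[OH:5]`: H3-O5 forms, H6-C7 forms, H3-N3 breaks and B6-H6 breaks. The step drawn here, read from left to right, is a transfer of two hydrogens from an amine borane to a carbonyl group. The partner that gives up the two hydrogens is `[BH3-:6][NH3+:3]`. In it B6 and N3 are joined directly; B6 carries a formal negative charge and three hydrogens, H6 among them, and N3 carries a formal positive charge and three hydrogens, H3 among them. The partner that takes up the two hydrogens is the ketone `[O:5]=[C:7](c1ccco1)C(F)(F)F`. Its carbonyl carbon C7 is double-bonded to O5 and carries no hydrogen. The other two neighbours of C7 are the carbon of a trifluoromethyl group and a carbon of a furan ring, namely the ring carbon next to the ring oxygen. The furan is a five-membered ring of four carbons and one oxygen, and it is drawn intact on both sides of the arrow. O5 has C7 as its sole neighbour in the ketone.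

The step moves H6 from B6 to C7 and H3 from N3 to O5. The two hydrogens thus start on neighbouring atoms and end on neighbouring atoms, and all four bond changes are drawn in the same step. C7-O5 drops to a single bond. In the alcohol `[OH:5][C@H:7](c1ccco1)C(F)(F)F`, O5 is a hydroxyl oxygen bearing the former H3, and C7 has four different neighbours: the former H6, O5, the trifluoromethyl carbon and the furan carbon. The product is drawn with one configuration at this centre. The trifluoromethyl group and the furan ring stay attached to C7 throughout. The other product is `[BH2:6][NH2:3]`, in which B6 and N3 are still joined, each now carrying two hydrogens, and neither atom carries a formal charge.

A bond's progress is the share made of its change in Wiberg bond order from end to end of the path; the energies, electronic, in the gas phase, at B3LYP-D3(BJ)/def2-SVP, count from the complex of the two partners. 9.0 kcal/mol is the barrier, -18.2 kcal/mol the reaction energy. The saddle point in numbers: H3-O5 1.40 Å (bond order 0.27), H6-C7 1.42 Å (bond order 0.39), H3-N3 1.13 Å (bond order 0.63) and B6-H6 1.37 Å (bond order 0.51). At the saddle point the four forming and breaking bonds have come 36% of their way on the mean; its class, 235 steps computed alike, has a median of 38%, with eight of ten from 34% to 40%: this step lies inside that span. Up to a reaction energy of -17.5 kcal/mol, their median, these steps make up the more downhill half, with saddle points at a median of 36%; the other half at 39%: in this class the bonds have come less far at the saddle points of the more downhill steps; this step is of the more downhill half. Three classes, computed alike and ordered by their median reaction energies, each with that median and, behind it, the median of how far the bonds have come at its saddle points: 39 steps of the kind a ring closure of an N-imidoyl nitrile imine to a 4H-1,2,4-triazole: -50.8 kcal/mol, 11%; this step's own class, 235 steps: -17.5 kcal/mol, 38%; 51 steps of the kind a ring opening of an aziridine to an azomethine ylide: -1.2 kcal/mol, 58%. Eight of ten or more of the steps of this step's class keep within 4 points of its median; allow for as much on a next step of the class; less far the more downhill that next step is. At the more reliable ωB97M-V/def2-TZVP the median reaction energy for the ring closure of an N-imidoyl nitrile imine to a 4H-1,2,4-triazole would be about -59 kcal/mol in place of -50.8 kcal/mol. At ωB97M-V/def2-TZVP the median reaction energy for the ring opening of an aziridine to an azomethine ylide would be about +7 kcal/mol in place of -1.2 kcal/mol, so over half of the steps counted for it are uphill, not downhill.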